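Which bonds change in `CC(C)(C)Oc1cccc[c:5]1[C:9](=O)[N:3]=[N+:7]=[N-:6]>>CC(C)(C)Oc1cccc[c:5]1[N:3]=[C:9]=O.[N:7]#[N:6]`, and how high is the barrier of this step?

The reactant is a benzene ring with two neighbouring substituents. Ring carbon C5 carries the acyl azide group through C9, and the ring carbon next to C5 carries a tert-butoxy group, bound through its oxygen. The other neighbour of C5 in the ring bears a hydrogen. C9 is a carbonyl carbon, with a double bond to oxygen and single bonds to C5 and N3. N3 is the inner nitrogen of the azide chain: it has a single bond to C9 and a double bond to N7, and it bears no hydrogen. N7, the central nitrogen, carries a formal positive charge and also has a double bond to N6. N6, the terminal nitrogen, carries a formal negative charge.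

The step drawn here, read from left to right, is a Curtius rearrangement.

Five bonds change, all between labelled atoms. Two bonds break: C5-C9 breaks, which parts the ring from the carbonyl carbon, and N3-N7 breaks, which divides the azide chain between its inner and central nitrogens. One bond forms: C5-N3 forms, a new bond from the ring to the inner nitrogen. The remaining two change their order: C9-N3 rises to a double bond, and N7-N6 rises to a triple bond.

The main product is an aryl isocyanate. Its isocyanate group stands on C5, beside the tert-butoxy group, with N3 between the ring and C9, and C9 keeps its oxygen. N7 and N6 form a separate molecule of dinitrogen, and both products are free of formal charges.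

In this class one molecule passes through the saddle point; level, geometries and harmonic frequencies: B3LYP-D3(BJ)/def2-SVP; an ideal gas, 298.15 K, 1 atm; barriers count from the reactant at its lowest located minimum. The Gibbs free energy of activation is the electronic barrier plus the changes in zero-point energy and thermal enthalpy, plus the entropy term, which is minus the temperature times the change in entropy. 35.2 kcal/mol in electronic energy, 31.7 kcal/mol in free energy: a correction of -3.5 kcal/mol. The entropy term alone comes to -1.1 kcal/mol: a single molecule keeps its translation and nearly all its rotation on the way to the saddle point. Four in five of 220 counted reactions of the class show a correction from -4.9 kcal/mol to -3.1 kcal/mol, median -3.6 kcal/mol; here it lies inside that range. Among these reactions a correction of -3.6 kcal/mol brought the electronic barrier to the one in free energy, within a margin of 1.3 kcal/mol, in at least four cases in five. 35.2 kcal/mol less 3.6 kcal/mol leaves 31.6 kcal/mol; computed: 31.7 kcal/mol; the gap, 0.1 kcal/mol, lies inside the margin. With the geometries unchanged, a better level, ωB97M-V/def2-TZVP, gives this step an electronic barrier of 26.8 kcal/mol.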